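On seeing the two structures, the forecaster thought of a cycloaddition in which a three-atom unit closes onto a double bond. Before its reasoning can be retold, the molecules need names: partner A is `[CH:4]#[N+:8][NH-:1]`, which bears N1, C4 and N8, and partner B is `[CH2:2]=[C:7](C)S(C)(=O)=O`, which bears C2 and C7. As drawn, C4-C2 forms and N1-C7 forms, and the product `C[C@:7]1(S(C)(=O)=O)[CH2:2][CH:4]=[N:8][NH:1]1` holds a ring of five atoms. In that ring C7 bears both the methyl group and the sulfonyl group, while C2 is a plain methylene.

The forecaster reasoned that C4 would be the nucleophilic end of partner A. It reasoned that the sulfonyl group would pull density from the double bond, so that C2 should be the electrophilic end of partner B. The forecaster judged the three-atom unit to be reactive toward such an alkene, and it expected the sulfonyl group to help by bringing down the acceptor orbital. The two substituents on C7 were expected to add some cost to the bond from N1. Balancing these, the forecaster concluded that the climb from the complex would be small. On geometry, the forecaster expected the bond from C4 to the bare methylene to be the shorter of the two new contacts. It thought that the nitrogen end would be the weaker nucleophile and that C7 would be harder to reach, so the contact from N1 should stay long. With a small climb, a large release of energy and long forming bonds, the forecaster expected a saddle point close to the starting partners.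

What has to be known before any of this can be weighed? To begin with, whether there is one saddle point at all and what it looks like. In the calculation the path runs in one stage, and the reacting atoms form a ring of five atoms at the saddle point, which carries a single imaginary frequency of 357i cm-1. What moves in that mode? C4-C2 makes up 72% of the stretching of the two forming bonds in the imaginary mode, and N1-C7 makes up 28% of the stretching of the two forming bonds in the imaginary mode.

Next, how long is each new contact there? The optimised structure has C4-C2 at 2.26 Å at the transition state. On this carbon-carbon distance, the forecast of 2.15 Å for C4-C2 is 0.11 Å shorter than the calculated value and counts as a hit. For the other contact the same structure shows N1-C7 at 2.45 Å. The forecast of 2.60 Å for N1-C7 is 0.15 Å longer than the calculated value and counts as a hit. For scale, the ring once closed has C4-C2 at 1.51 Å at the product end of the path and N1-C7 at 1.45 Å.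

A length alone does not say how much bonding is present, and that calls for a definition: bond orders are Wiberg bond orders in the IAO basis and charges are IAO charges, at B3LYP-D3(BJ)/def2-SVP. With it, the bond order of C4-C2 at the transition state, 0.29, is larger than that of N1-C7, 0.20. The bonds already present answer too: the saddle point keeps a C2-C7 bond order of 1.64 at the transition state and a C4-N8 bond order of 2.15. Which way has charge moved between the molecules? Partner A has given up 0.11 e of charge at the transition state. The orbital energies can be asked the same thing, and the gap from the HOMO of partner B to the LUMO of partner A at B3LYP-D3(BJ)/def2-SVP, 7.0 eV, is larger than the gap from the HOMO of partner A to the LUMO of partner B at B3LYP-D3(BJ)/def2-SVP, 5.5 eV.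

How far along is the whole change? The two forming bonds have made 24% of their change in bond order on average at the transition state. As to the place of the saddle point on the path, the blind forecast that the transition state would be early holds: this is an early transition state.

Only the energies remain, and they need a convention before any of them is quoted: the level is ωB97M-V/def2-TZVP//B3LYP-D3(BJ)/def2-SVP in the gas phase and the energies are given in electronic energy, unless something else is named; a barrier is counted from the complex of the two partners. What does it cost to bend each molecule into its shape at the saddle point? Here the electronic distortion energy of partner B at B3LYP-D3(BJ)/def2-SVP in the gas phase, 5.3 kcal/mol, is smaller than that of partner A, 9.9 kcal/mol. Against that cost stands an electronic interaction energy of -18.5 kcal/mol between the two distorted partners at the transition state at B3LYP-D3(BJ)/def2-SVP in the gas phase. How much is released at the far end? The path closes with a reaction energy in electronic energy between the minima at the two ends of the path at ωB97M-V/def2-TZVP//B3LYP-D3(BJ)/def2-SVP in the gas phase that comes to -61.3 kcal/mol. And how high is the climb itself? The computed profile has a barrier of 8.7 kcal/mol in electronic energy above the complex of the two partners at ωB97M-V/def2-TZVP//B3LYP-D3(BJ)/def2-SVP in the gas phase. Set against that height, the blind forecast of 9.0 kcal/mol for the barrier in electronic energy above the complex of the two partners at ωB97M-V/def2-TZVP//B3LYP-D3(BJ)/def2-SVP in the gas phase lies 0.3 kcal/mol over the calculated value and counts as a hit.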